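Before any number is trusted, the structures deserve a slow look. In `CC(=O)/[CH:5]=[N+:4](/C)[O-:1]` the reacting carbon C5 carries an acetyl group and is doubly bonded to N4, which bears a methyl group and a formal positive charge. The neighbouring oxygen O1 holds the formal negative charge. In `NC(=O)[CH:7]=[CH2:3]` the double bond runs between the methylene end C3 and C7, and C7 carries the primary amide group.

The product `CC(=O)[C@H:5]1[N:4](C)[O:1][C@H:7](C(N)=O)[CH2:3]1` tells which atoms meet. C5-C3 forms and O1-C7 forms, so a ring closes. C5-N4 drops to a single bond, and so does C3-C7. The acetyl group on C5 and the amide group on C7 both end up on ring carbons, with the methylene C3 between them. At the saddle point the reacting atoms form a ring of five atoms, and its shape is endo.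

So much can be drawn. What has to be known next is the height of the saddle point, and a height means nothing until its convention is fixed. Here it is: unless something else is named, an energy here is an electronic energy at B3LYP-D3(BJ)/def2-SVP in the gas phase, and a barrier is counted from the separated molecules. This is also the level at which the saddle point and the minima on both sides were optimised; every other level named below is a single point on those geometries.

How high is the barrier at the geometry's own level? The computed answer is a barrier in electronic energy above the separated molecules at B3LYP-D3(BJ)/def2-SVP in the gas phase that comes to 3.0 kcal/mol. And what does the ring closure return? The product side stands at a reaction energy of -30.4 kcal/mol in electronic energy between the separate, relaxed molecules of the two sides at B3LYP-D3(BJ)/def2-SVP in the gas phase.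

A sceptic asks at once what remains of these values under another name. Take the level with the other basis set. What does it give for the same step? The single points yield a barrier in electronic energy above the separated molecules at B3LYP-D3(BJ)/6-31G(d)//B3LYP-D3(BJ)/def2-SVP in the gas phase that comes to 2.9 kcal/mol, along with a reaction energy of -31.3 kcal/mol in electronic energy between the separate, relaxed molecules of the two sides at B3LYP-D3(BJ)/6-31G(d)//B3LYP-D3(BJ)/def2-SVP in the gas phase. Set against the geometry's own level, in electronic energy in the gas phase, the change from B3LYP-D3(BJ)/def2-SVP to B3LYP-D3(BJ)/6-31G(d)//B3LYP-D3(BJ)/def2-SVP moves the barrier, counted from the separated molecules, by 0.1 kcal/mol, which counts as about the same.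

One more level is left to question. For it the calculation finds a barrier in electronic energy above the separated molecules at B3LYP/6-31G(d)//B3LYP-D3(BJ)/def2-SVP in the gas phase that comes to 11.7 kcal/mol. Its value for the whole step is a reaction energy of -23.3 kcal/mol in electronic energy between the separate, relaxed molecules of the two sides at B3LYP/6-31G(d)//B3LYP-D3(BJ)/def2-SVP in the gas phase. How does that barrier stand against the starting value? Here, in electronic energy in the gas phase, the change from B3LYP-D3(BJ)/def2-SVP to B3LYP/6-31G(d)//B3LYP-D3(BJ)/def2-SVP raises the barrier, counted from the separated molecules, by 8.6 kcal/mol.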